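The bonds to be reckoned with are read off the reaction as drawn, `COC(=O)[c:8]1[n:6][n:7][n:2](-c2cc(F)cc(F)c2)[n:5]1>>COC(=O)[C:8]#[N+:5][N-:2]c1cc(F)cc(F)c1.[N:6]#[N:7]`: C8-N6 and N2-N7 break, while the atoms of C8-N5 and of N6-N7 stay bonded to each other and end up in the two products. No bond joins two atoms that are unbonded in the reactant.

The step drawn here, read from left to right, is a loss of dinitrogen from a 2,5-disubstituted tetrazole to a nitrile imine.

The reactant, `COC(=O)c1nnn(-c2cc(F)cc(F)c2)n1`, is a five-membered ring of one carbon and four nitrogens. In the labelled form, `COC(=O)[c:8]1[n:6][n:7][n:2](-c2cc(F)cc(F)c2)[n:5]1`, the ring runs from C8 through N6, N7, N2 and N5 and closes on C8. C8 is the one carbon of that ring, and it carries the methyl ester group, whose carbonyl carbon is bonded directly to it. N2 carries the difluorophenyl group, a benzene ring attached through one of its carbons and bearing a fluorine at each of the two meta positions. N5, N6 and N7 carry no substituent. N5 stands between the two substituted atoms and is bonded to each of them, while N6 and N7 form the other arc of the ring.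

C8-N6 and N2-N7 are the two links that tie the pair N6 and N7 to the rest of the ring. With both broken, that pair stands alone as dinitrogen, `[N:6]#[N:7]`, and N6-N7 is drawn there as a triple bond. The other three ring atoms remain as an open chain, `COC(=O)[C:8]#[N+:5][N-:2]c1cc(F)cc(F)c1`, with N5 in the middle. C8-N5 is drawn as a triple bond in this product, N5 bears a formal positive charge and N2 a formal negative charge. The ester group is still on C8, and the difluorophenyl group is still on N2.

The drawings fix the two ends of the step and leave open the structure between them. For that, a path was followed in the calculation from the saddle point down to both ends, and the question here is how far the two breaking bonds have come at that saddle point.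

At B3LYP-D3(BJ)/def2-SVP in the gas phase: electronic energies, counted from the minimum at the reactant end of the path; a bond's progress is the share made of its change in Wiberg bond order between the path's two ends. 34.3 kcal/mol up to the saddle point, +13.3 kcal/mol from end to end of the path. The saddle point has C8-N6 at 1.79 Å (bond order 0.49) and N2-N7 at 2.37 Å (bond order 0.20). 73%: so far, on the mean, the two breaking bonds have come at the saddle point; over 256 steps of the class, computed alike, the median is 68%, and the middle eight tenths run from 67% to 70%: this step lies over the upper end of that span. These steps split at their median reaction energy, +19.1 kcal/mol: the less uphill half has its saddle points at a median of 68%, the other half at 68%: within a point of each other: in this class the two halves do not part; this step is of the less uphill half. Its class beside two others computed alike, in the order of their median reaction energies; each gives that median and the median of how far the bonds have come at the saddle points: 231 steps of the kind a diimide reduction of an alkene: -71.4 kcal/mol, 21%; 53 steps of the kind a [2+2] cycloaddition of a ketene with an alkene to a cyclobutanone: -28.4 kcal/mol, 41%; this step's own class, 256 steps: +19.1 kcal/mol, 68%. In this step's class the bonds have come within 2 points of the class's median in eight of ten or more of the steps: so much to allow for on a next step of the class.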